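`[Pd+:6]([c:1]1c(OC)cc2c(sc(n2)COc2c(c(C(N)=O)c(F)cc2)F)n1)(<-[P:2](C(C)C)(C(C)C)C(C)C)<-[OH:3][B-:5]1(OCCO1)[c:4]1ccc(F)cc1`

Both aryl groups are on the board at once, on different atoms: the heteroaryl ring sits on palladium through Pd6-C1, and the para-fluorophenyl ring sits on boron through C4-B5.

`[Pd+:6]([c:1]1c(OC)cc2c(sc(n2)COc2c(c(C(N)=O)c(F)cc2)F)n1)(<-[P:2](C(C)C)(C(C)C)C(C)C)<-[OH:3][B-:5]1(OCCO1)[c:4]1ccc(F)cc1>>[Pd:6]([c:1]1c(cc2c(n1)sc(COc1c(c(c(cc1)F)C(=O)N)F)n2)OC)(<-[OH:3][B:5]1OCCO1)([c:4]1ccc(F)cc1)<-[P:2](C(C)C)(C(C)C)C(C)C`

The ring at C1 is a pyridine fused to a thiazole. C1 stands between the ring nitrogen and the carbon carrying the methoxy group, and the thiazole carbon between sulfur and nitrogen carries a methylene-oxygen link to a difluorobenzamide ring. Pd6 also holds O3, a hydroxyl oxygen that bridges to B5. Boron sits in a five-membered ring with the oxygens of an ethylene glycol unit, and its neighbours are those oxygens, O3 and C4. The fluorophenyl ring is our traveller.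

The step is a transmetalation from a bound boronate. Pd6 carries triisopropylphosphine through P2. OrbMol v2, a neural network potential, gave the structures and energies. One bond is made, Pd6-C4, and one is lost, C4-B5.

The drawing leaves us questions. How far has the ring travelled at the top of the barrier, and where do the atoms on Pd6 stand there? Does boron give up its shape early or late? And what does the passage cost?

We take the moving carbon first. At the top of the barrier Pd6-C4 comes to 2.14 Å; it is 2.35 Å in the starting form and 2.04 Å in the final form. C4-B5 is 1.64 Å in the starting form and 2.06 Å at the top of the barrier. Now the other atoms around the metal. Pd6-P2 goes from 2.26 Å in the starting form to 2.31 Å at the top of the barrier and to 2.37 Å in the final form, and Pd6-O3 is 2.13 Å in the starting form and 2.16 Å at the top of the barrier. At the top of the barrier the four atoms on Pd6 pair off, C4 across from P2 and O3 across from C1. At the top of the barrier the angle C1-Pd6-C4 comes to 87°; it is 103° in the starting form and 83° in the final form. The angle P2-Pd6-C4 goes from 178° at the top of the barrier to 177° in the final form. Boron answers our second question. The total of the angles between the oxygens at B5 goes from 328° in the starting form to 344° at the top of the barrier and to 360° in the final form.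

Now for the cost. Read electronic energy, gas phase, counted from the starting form, unless said otherwise. The passage takes an 11.9 kcal/mol barrier in electronic energy and a barrier of 11.3 kcal/mol in Grimme's free energy at 298 K. Only one starting conformer was followed. Start and end differ by 0.4 kcal/mol in electronic energy and count as level, and the free energy of the step comes to -1.0 kcal/mol. All of these figures come from one source. The potential mimics ωB97M-V/def2-TZVPD. Our board ends with both aryl groups on Pd6, and O3 still bridging from Pd6 to B5. Only this step of the coupling was computed, starting from the bound boronate.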